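`[cH:9]1[cH:5][n:1][n:8][cH:7][n:11]1.C/[CH:2]=[CH:10]/[N+](=O)[O-]>>C[C@@H:2]1[C@H:5]2[CH:9]=[N:11][C@H:7]([N:8]=[N:1]2)[C@H:10]1[N+](=O)[O-]`

`[cH:9]1[cH:5][n:1][n:8][cH:7][n:11]1.C/[CH:2]=[CH:10]/CO>>C[C@@H:2]1[C@H:5]2[CH:9]=[N:11][C@H:7]([N:8]=[N:1]2)[C@H:10]1CO`

The two reactions drawn here belong to one class: read from left to right, each is a Diels-Alder reaction of an azine with an alkene or allene.

The single change between the two structures is the group on C10 of the alkene: a nitro group in the nitro member and a hydroxymethyl group in the hydroxymethyl member. This group stands directly on an atom that gains a new bond. The other alkene carbon, C2, carries a methyl group in both members. The azine is the same molecule in both reactions, a six-membered ring of three carbon and three nitrogen atoms, running C9, C5, N1, N8, C7, N11. Its two reacting carbons, C5 and C7, stand opposite each other in the ring. Two bonds form, C5-C2 and C7-C10, and no bond breaks as drawn. C2-C10 drops to a single bond. N1-N8 rises to a double bond, and so does C9-N11. C9-C5, C5-N1, N8-C7 and C7-N11 each drop to a single bond. Each product is a bicyclic compound in which the bridgehead atoms C5 and C7 are linked by three bridges of two atoms each: N1-N8, C9-N11 and C2-C10. The methyl group stays on C2, and the varied group stays on C10.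

Every barrier below is an electronic energy at B3LYP-D3(BJ)/def2-SVP; the two barriers have one kind of zero: the separated molecules; gaps of 1.0 kcal/mol or less are left uncalled; both media are asked on one set of geometries, optimised in the gas phase. The nitro member's barrier stands at 17.2 kcal/mol and the hydroxymethyl member's at 13.2 kcal/mol in the gas phase: the two lie 4.0 kcal/mol apart, and the hydroxymethyl member has the lower barrier. The barriers in a conductor-like polarizable continuum model of acetonitrile are 18.7 kcal/mol for the nitro member and 14.9 kcal/mol for the hydroxymethyl member, a gap of 3.8 kcal/mol with the hydroxymethyl member as the lower. The barriers move by +1.5 kcal/mol for the nitro member and by +1.7 kcal/mol for the hydroxymethyl member between the gas phase and the conductor-like model of acetonitrile; the gap between the two, counted as the hydroxymethyl member's barrier less the nitro member's, changes from -4.0 kcal/mol to -3.8 kcal/mol, by 0.2 kcal/mol. Over 406 counted pairs, made of 314 reactions of this class, 1.1 kcal/mol is the median size of a barrier's move and 0.7 kcal/mol that of a gap's; eight of ten gaps move by 1.4 kcal/mol or less; 254 of the pairs have a gap that is called in the gas phase: in the conductor-like model of acetonitrile the order is kept in 192 of these, turned round in 5 and too close to call in 57; the count holds this pair too. When a further pair of the class is taken up, the gap in the gas phase stands for the gap in the conductor-like model of acetonitrile, give or take 1.4 kcal/mol in eight cases of ten; the barriers themselves move somewhat further: 1.1 kcal/mol in the median against 0.7 kcal/mol, less than twice as far; these numbers are on the change of medium alone, not on how true the continuum model is. Here the gap moves by 0.2 kcal/mol and so lies within the 1.4 kcal/mol that eight of ten keep; and the order stands: the lower barrier is the hydroxymethyl member's in the gas phase and in the conductor-like model of acetonitrile.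

How often such an estimate holds was counted on some computed cases of the class; for further cases it may hold less often.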